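On seeing `c1(CCCC[N:2]2CC=CCC2)c[nH]c2ccccc12.[CH3:4][Br:3]>>C1=CC[N@@+:2](CCCCc2c[nH]c3ccccc23)([CH3:4])CC1.[Br-:3]`, the forecaster reasoned that the lone pair on the ring nitrogen N2 would attack the methyl carbon C4 from behind the C4-Br3 bond and expel bromide. In kind, the step is a substitution of halide by a tertiary amine. The substrate holds a six-membered ring with one carbon-carbon double bond, and a four-carbon chain joins the ring nitrogen to an indole. Two bonds change: N2-C4 forms and C4-Br3 breaks. In the drawn product N2 carries four bonds to carbon and a formal positive charge, and bromide carries a negative charge.

The forecaster reasoned that a neutral pair would become an ion pair here. It expected only the attraction between the two ions and nearby polar groups to offset that separation of charge. This should push the barrier up. The forecaster reasoned that bromide should leave readily and that the methyl carbon should be open to attack. Three alkyl-type substituents should make N2 electron-rich and should help to carry the positive charge. The forecaster argued that the large polarisable substrate should further stabilise the developing ion pair. The forecaster guessed one figure for the barrier from these competing effects. It expected C4-Br3 to be strongly stretched at the transition state because considerable charge should have moved onto bromine. It expected N2-C4 to be well developed at the transition state and longer than in the product.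

Both geometries and energies come from OrbMol v2 (a neural network potential). Values are gas-phase electronic energy, measured from the partners' complex, save where noted. GFN2-xTB provided charges and Wiberg bond orders. The climb from the two partners to the saddle point comes out as a barrier of 23.0 kcal/mol. The blind guess of 17.0 kcal/mol for the barrier ended up 6.0 kcal/mol too low. A single initial conformer lies behind the barrier.

Geometry comes next, beginning with the new bond, whose reference length is N2-C4 at 1.50 Å at the path's product end. Against that reference stands N2-C4 at 2.05 Å at the saddle point, with N2-C4 with a bond order of 0.32. The forecast of 2.05 Å for N2-C4 turned out right to the printed digit. The attacking and departing atoms stand with N2-C4-Br3 at 175° at the saddle point. The bond that breaks enters the comparison with C4-Br3 of length 1.95 Å in the path's first minimum. Next comes C4-Br3 with a bond order of 0.61 at the transition state, alongside C4-Br3 at 2.42 Å in the transition structure. The guess of 2.50 Å for C4-Br3 lay 0.08 Å too long. The potential approximates ωB97M-V in def2-TZVPD.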